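The question is how high the barrier of the step `CC[S@@:3](=[O:4])[S:2][CH3:6]>>CC[S:3][OH:4].[S:2]=[CH2:6]` stands and what its transition state looks like.

The forecaster pictured the oxygen O4 pulling H6 off the methyl carbon C6 while the S2-S3 bond dissolved. In the drawing, S3 carries the ethyl group and O4, and S2 links S3 to C6, which carries H6. H6-O4 forms, H6-C6 and S2-S3 break, C6-S2 rises to a double bond and S3-O4 drops to a single bond. The forecaster reasoned that electrons would run around the ring of O4, S3, S2, C6 and H6 in one concerted movement. The forecaster expected the electron pair of S2-S3 to settle as a lone pair on S3.

Several features should push the barrier up. The forecaster reasoned that C6 had no activating group and that its hydrogens would not be acidified. It judged the new carbon-sulfur double bond to be weak and poorly stabilized. It expected the thiocarbonyl product to be high in energy and the step to be clearly endothermic. The transition state would then have to pay for much of that cost. Bridging oxygen and carbon at a bent angle should cost the hydrogen transfer still more. Against this, the forecaster reasoned that S2-S3 was a weak bond and that S3 would tolerate the electron shift easily. The ethyl group on S3 would be a spectator. The forecaster concluded that the upward pushes would outweigh this relief.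

The forecaster reasoned that an endothermic step should have a transition state resembling the products. It expected H6-C6 to be stretched beyond its midpoint and H6-O4 to be already short. It expected S2-S3 to be largely broken. The forecaster concluded that the transition state would be late.

As drawn, from left to right, this step is a syn elimination of a thiosulfinate over five centres, giving a thiocarbonyl compound and a sulfenic acid.

Energies come first. Energies are given in electronic energy at ωB97M-V/def2-TZVP//B3LYP-D3(BJ)/def2-SVP in the gas phase, unless something else is named, and a barrier is counted from the reactant at its lowest located minimum. For the whole step the calculation gives a reaction energy of 25.8 kcal/mol in electronic energy between the separate, relaxed molecules of the two sides at ωB97M-V/def2-TZVP//B3LYP-D3(BJ)/def2-SVP in the gas phase. The climb to the saddle point comes out as a barrier of 28.1 kcal/mol in electronic energy above the reactant at its lowest located minimum at ωB97M-V/def2-TZVP//B3LYP-D3(BJ)/def2-SVP in the gas phase. The blind forecast of 37.0 kcal/mol for the barrier in electronic energy above the reactant at its lowest located minimum at ωB97M-V/def2-TZVP//B3LYP-D3(BJ)/def2-SVP in the gas phase lies 8.9 kcal/mol over the calculated value. The path has a single stage.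

The hydrogen in transit comes next. On the carbon side, the computed path opens with an H6-C6 distance of 1.11 Å at the reactant end of the path. The optimised saddle point has an H6-C6 distance of 1.44 Å at the transition state. The forecast of 1.40 Å for H6-C6 is 0.04 Å shorter than the calculated value and counts as a hit. On the oxygen side, the saddle point has an H6-O4 distance of 1.18 Å. The forecast of 1.20 Å for H6-O4 is 0.02 Å longer than the calculated value and counts as a hit. Then comes an H6-O4 distance of 0.99 Å at the product end of the path.

The sulfur-sulfur bond is the third to examine. The path opens there with an S2-S3 distance of 2.25 Å at the reactant end of the path, and the saddle point has an S2-S3 distance of 2.59 Å at the transition state. The four atoms H6, C6, S2 and S3 give an angle H6-C6-S2-S3 of -1° at the transition state.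

Now the charges, atom by atom. Charges are IAO charges and bond orders are Wiberg bond orders in the IAO basis, at B3LYP-D3(BJ)/def2-SVP. The oxygen shows -0.79 e on O4 at the reactant end of the path and -0.64 e on O4 at the transition state. The migrating hydrogen shows 0.17 e on H6 at the reactant end of the path and 0.25 e on H6 at the transition state. The sulfur that bears the oxygen shows 0.93 e on S3 at the reactant end of the path and 0.65 e on S3 at the transition state.

Bond orders describe the ring at the saddle point. The migrating hydrogen is held with an H6-O4 bond order of 0.50 and an H6-C6 bond order of 0.39. The sulfur end of the ring has an S2-S3 bond order of 0.41 and a C6-S2 bond order of 1.42. The oxygen remains attached with an S3-O4 bond order of 1.08.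

How far each bond has travelled is the last matter. H6-O4 stands at 61% of its change in bond order, and H6-C6 stands at 62% of its change in bond order. S2-S3 stands at 55% of its change in bond order. The three forming and breaking bonds have made 59% of their change in bond order on average. The structure has a synchronicity of 0.96 at the transition state. H6-C6 and H6-O4 are about equally far along at the transition state, and along the path H6-C6 and H6-O4 change together. The blind forecast that the transition state would be late does not hold: the transition state is central.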